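How high is the barrier of this step, and what happens to that number when the level of theory is changed?

Let us go slowly and begin with the bonds. The labels in `CCC[C@@H:4]([CH:6]=[CH2:2])[N+:1](C)(C)[O-:7]>>CCC/[CH:4]=[CH:6]/[CH2:2][O:7][N:1](C)C` name the ones to be made and broken: C2-O7 forms and C4-N1 breaks. In the reactant, `[CH2:2]=[CH:6][C@H:4](CCC)[N+:1](C)(C)[O-:7]`, N1 carries a formal positive charge and O7 a formal negative charge. N1 also holds two methyl groups and C4, and C4 holds a propyl chain and C6, which is double-bonded to C2. In the product, `CCC/[CH:4]=[CH:6]/[CH2:2][O:7][N:1](C)C`, O7 is bonded to both N1 and C2, and neither formal charge remains. C6-C4 rises to a double bond, and C2-C6 drops to a single bond. As drawn, from left to right, this step is a [2,3]-Meisenheimer rearrangement of an allylic amine oxide.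

The drawing tells you which atoms are involved, and the energies remain open. How high is the barrier at the level of the geometry? What does each other level do to that number? And what is the reaction energy at each level?

The saddle point and the minima on both sides were optimised at B3LYP-D3(BJ)/def2-SVP, and every other level is a single point on those geometries. The setting, unless another is named: electronic energy, B3LYP-D3(BJ)/def2-SVP, the gas phase, with a barrier measured from the reactant at its lowest located minimum.

Take the shifts one at a time, beginning with a change of basis set alone: going from B3LYP-D3(BJ)/def2-SVP to B3LYP-D3(BJ)/def2-TZVP//B3LYP-D3(BJ)/def2-SVP, in electronic energy in the gas phase, raises the barrier, counted from the reactant at its lowest located minimum, by 2.5 kcal/mol. Now return to the starting basis set and change the functional: going from B3LYP-D3(BJ)/def2-SVP to ωB97X-D/def2-SVP//B3LYP-D3(BJ)/def2-SVP, in electronic energy in the gas phase, raises the barrier, counted from the reactant at its lowest located minimum, by 6.0 kcal/mol. The third level keeps that new functional and takes another basis set: going from B3LYP-D3(BJ)/def2-SVP to ωB97X-D/6-311+G(d,p)//B3LYP-D3(BJ)/def2-SVP, in electronic energy in the gas phase, raises the barrier, counted from the reactant at its lowest located minimum, by 9.0 kcal/mol. The last level brings in a third functional: going from B3LYP-D3(BJ)/def2-SVP to M06-2X/def2-TZVP//B3LYP-D3(BJ)/def2-SVP, in electronic energy in the gas phase, raises the barrier, counted from the reactant at its lowest located minimum, by 11.8 kcal/mol.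

Now for the barriers themselves, in that same order. The calculation starts from a barrier of 10.5 kcal/mol in electronic energy above the reactant at its lowest located minimum at B3LYP-D3(BJ)/def2-SVP in the gas phase. Then comes a barrier of 13.0 kcal/mol in electronic energy above the reactant at its lowest located minimum at B3LYP-D3(BJ)/def2-TZVP//B3LYP-D3(BJ)/def2-SVP in the gas phase. The next entry is a barrier of 16.5 kcal/mol in electronic energy above the reactant at its lowest located minimum at ωB97X-D/def2-SVP//B3LYP-D3(BJ)/def2-SVP in the gas phase. After it stands a barrier of 19.5 kcal/mol in electronic energy above the reactant at its lowest located minimum at ωB97X-D/6-311+G(d,p)//B3LYP-D3(BJ)/def2-SVP in the gas phase. The series closes with a barrier of 22.3 kcal/mol in electronic energy above the reactant at its lowest located minimum at M06-2X/def2-TZVP//B3LYP-D3(BJ)/def2-SVP in the gas phase.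

What about the product side of the step? Again in the same order, the calculation starts from a reaction energy that comes to -16.5 kcal/mol in electronic energy between the reactant and the product, each at its lowest located minimum at B3LYP-D3(BJ)/def2-SVP in the gas phase. Then comes a reaction energy that comes to -13.1 kcal/mol in electronic energy between the reactant and the product, each at its lowest located minimum at B3LYP-D3(BJ)/def2-TZVP//B3LYP-D3(BJ)/def2-SVP in the gas phase. The next entry is a reaction energy that comes to -16.8 kcal/mol in electronic energy between the reactant and the product, each at its lowest located minimum at ωB97X-D/def2-SVP//B3LYP-D3(BJ)/def2-SVP in the gas phase. After it stands a reaction energy that comes to -11.9 kcal/mol in electronic energy between the reactant and the product, each at its lowest located minimum at ωB97X-D/6-311+G(d,p)//B3LYP-D3(BJ)/def2-SVP in the gas phase. The series closes with a reaction energy that comes to -12.6 kcal/mol in electronic energy between the reactant and the product, each at its lowest located minimum at M06-2X/def2-TZVP//B3LYP-D3(BJ)/def2-SVP in the gas phase.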